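What happens to the barrier of this cycloaddition when the methyl group on the alkene is replaced by a methoxycarbonyloxy group?

Start with what the drawings show. The methyl member is `[CH2:2]=[NH+:3][CH2-:6].C[CH:9]=[CH2:5]>>C[C@@H:9]1[CH2:6][NH:3][CH2:2][CH2:5]1`, and the other member carries the alkene `COC(=O)O[CH:9]=[CH2:5]` in place of propene. Both use the same dipole, `[CH2:2]=[NH+:3][CH2-:6]`, with N3 in the middle and C2 and C6 at its ends. In each member C2-C5 forms and C6-C9 forms, and a five-membered ring closes through N3. C2-N3 drops to a single bond and C5-C9 drops to a single bond. The group that varies sits directly on C9, an atom that gains a bond, while C5 is a bare methylene end. In one member C9 carries a carbon, and in the other it carries an oxygen.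

The forecaster reasoned that the alkene would push electron density from C5 toward C2 and leave positive character on C9. The forecaster judged methyl to be a weak donor there. It reasoned that the oxygen on C9 should give its lone pair directly to that center. The forecaster thought the carbonyl would weaken this donation, but it judged the donation would exceed what a methyl group could provide. The forecaster expected the methoxycarbonyloxy member to have the lower barrier, and it guessed a size for the gap.

Here the level is ωB97M-V/def2-TZVP//B3LYP-D3(BJ)/def2-SVP in the gas phase, energies are told in electronic energy and a barrier is measured from the separated molecules, save where something else is named. The blind forecast that the methoxycarbonyloxy member would have the lower barrier holds: the barrier in electronic energy above the separated molecules at ωB97M-V/def2-TZVP//B3LYP-D3(BJ)/def2-SVP in the gas phase for the methoxycarbonyloxy member, -0.1 kcal/mol, is lower than that for the methyl member, 1.7 kcal/mol. On the size of the gap, the blind forecast of 3.0 kcal/mol for the gap by which the methoxycarbonyloxy member would lie below the other, both barriers taken in electronic energy above the separated molecules at ωB97M-V/def2-TZVP//B3LYP-D3(BJ)/def2-SVP in the gas phase, came out 1.2 kcal/mol too large, which counts as a hit. As for the gap itself, the barrier in electronic energy above the separated molecules at ωB97M-V/def2-TZVP//B3LYP-D3(BJ)/def2-SVP in the gas phase of the methoxycarbonyloxy member lies 1.8 kcal/mol below that of the methyl member.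

Now look at each transition state. By bond order is meant the Wiberg bond order in the IAO basis, at B3LYP-D3(BJ)/def2-SVP. The varied group stands on C9. The bond to ask about is C6-C9, then C2-C5. In the optimised structures, C2-C5 at the transition state of the methoxycarbonyloxy member, 2.52 Å, is longer than C6-C9, 2.48 Å. How far has each bond come there? At the transition state of the methoxycarbonyloxy member, C6-C9 and C2-C5 are about equally far along. And in the other member? C2-C5 and C6-C9 are about equally far along at the transition state of the methyl member. Set side by side, the two members are about the same in the C2-C5 distance, the C6-C9 distance, the mean share of their change in bond order that the two forming bonds have made and the synchronicity, all at the transition state. Placed along the path, the transition state is early in both members.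

Where does the step end? The reaction energy in electronic energy between the separate, relaxed molecules of the two sides at ωB97M-V/def2-TZVP//B3LYP-D3(BJ)/def2-SVP in the gas phase for the methyl member, -72.0 kcal/mol, is higher than that for the methoxycarbonyloxy member, -74.3 kcal/mol. One more comparison comes from the method that supplied the geometries: the barrier in electronic energy above the separated molecules at B3LYP-D3(BJ)/def2-SVP in the gas phase for the methyl member, -0.5 kcal/mol, is higher than that for the methoxycarbonyloxy member, -3.8 kcal/mol.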